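Student: In `C[C@H]1[NH+:3]([CH3:9])[C-:7]1C#N>>C[C@H]1[NH:3][C@@:7]1(C#N)[CH3:9]`, how does a methyl group get from the nitrogen to the carbon next to it?

Tutor: Where does the methyl carbon C9 sit at the saddle point, between the nitrogen that holds it in the reactant and the carbon that holds it in the product? To answer that, read the drawn structures. The reactant `C[C@H]1[NH+:3]([CH3:9])[C-:7]1C#N` is a three-membered ring of one nitrogen and two carbons. N3 is drawn with a positive formal charge and bears a hydrogen and the methyl carbon C9. Its ring neighbour C7 is drawn with a negative formal charge and bears the cyano group. The other ring carbon bears a methyl group that takes no part. In the product `C[C@H]1[NH:3][C@@:7]1(C#N)[CH3:9]` the ring is intact, both formal charges are gone, N3 keeps its hydrogen, and C9 stands on C7 beside the cyano group.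

So two bonds change. N3-C9 breaks. C7-C9 forms. N3 and C7 are bonded to each other in the ring, so the three reacting atoms make a three-membered ring of their own at the saddle point.

How long are the two bonds to C9 there? For a scale, the calculation gives an N3-C9 distance of 1.47 Å in the reactant as the data set optimised it, and a C7-C9 distance of 1.52 Å in the product as the data set optimised it. Between these two pictures, the saddle point shows lengths of 1.89 Å for N3-C9 and 2.05 Å for C7-C9 at the transition state.

What do these distances mean in terms of bonding? A word on the terms: charges are IAO charges and bond orders are Wiberg bond orders in the IAO basis, at B3LYP-D3(BJ)/def2-SVP on the data set's geometries. The calculation gives a bond order of 0.52 for N3-C9 at the transition state and a bond order of 0.42 for C7-C9. On the shares of change: N3-C9 has made 48% of its change in bond order, and C7-C9 has made 41% of its change in bond order. Over both, the two forming and breaking bonds have made 44% of their change in bond order on average. On the question of which side the saddle point looks like, this is a central transition state.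

What becomes of the drawn charges? For the carbon drawn as an anion, the calculation gives C7 with a charge of -0.30 e in the reactant as the data set optimised it and then C7 with a charge of -0.16 e at the transition state. For the nitrogen drawn as a cation, it gives N3 with a charge of -0.10 e in the reactant as the data set optimised it and then N3 with a charge of -0.32 e at the transition state.

Now the cost. For what follows, energies are given in enthalpy at B97-D3/def2-mSVP in the gas phase, unless something else is named, and a barrier is counted from the reactant as the data set optimised it. The data set of Grambow, Pattanaik and Green reports no path followed down from this saddle point; it checked that the motion of the imaginary mode fits the bonds that change; the energies at B97-D3/def2-mSVP are the set's, and the bond orders, the charges and any energy named at B3LYP-D3(BJ)/def2-SVP are ours, on the set's geometries. The data set lists this step in the opposite direction: the side told here as the reactant is the one that it lists as the product, and the barrier told here is counted from the data set's own energies of the saddle point and of that side. How high is the climb to this three-membered arrangement? The calculation gives a barrier in enthalpy at B97-D3/def2-mSVP in the gas phase (above the reactant as the data set optimised it) that comes to 45.3 kcal/mol. How do the two sides compare, one drawn with charges and one drawn with none? The calculation gives a reaction energy of -42.7 kcal/mol in enthalpy at B97-D3/def2-mSVP in the gas phase (between the two sides as the data set optimised them). And for the way back, with the methyl group returned from C7 to N3, it gives a reverse barrier of 87.9 kcal/mol in enthalpy at B97-D3/def2-mSVP in the gas phase (above the product as the data set optimised it).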